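`CC[N:4]=[N+:3]=[N-:9].c1ccc(C[C:7]#[CH:6])nc1`

The ring in which the bonds change has five atoms, N4, N3 and N9 of one molecule and C7 and C6 of the other, and the ethyl member draws it thus: `CC[N:4]=[N+:3]=[N-:9].c1ccc(C[C:7]#[CH:6])nc1>>CC[n:4]1[n:3][n:9][cH:6][c:7]1Cc1ccccn1`. The nitrogen chain `CC[N:4]=[N+:3]=[N-:9]` carries the ethyl group on N4, the formal positive charge on N3 and the formal negative charge on N9. The alkyne `c1ccc(C[C:7]#[CH:6])nc1` ends in C6, which bears a hydrogen, while C7 bears the methylene that links it to the pyridine ring. N4-C7 forms and N9-C6 forms, and C7-C6, a triple bond as drawn on the left, ends as a bond of the new ring in `CCn1nncc1Cc1ccccn1`.

The methyl member keeps the alkyne and every atom of that ring. Its one difference is the group on N4: `C[N:4]=[N+:3]=[N-:9]` stands in place of `CC[N:4]=[N+:3]=[N-:9]`, and the product is `C[n:4]1[n:3][n:9][cH:6][c:7]1Cc1ccccn1`. N4 is a ring atom that takes on a new bond, so the change sits directly on a reacting atom. In each product, the varied group and the methylene on C7 stand on neighbouring ring atoms.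

Three things are open. How high is the barrier in each member? Does N4-C7, the bond at the varied atom, stand anywhere different from N9-C6 at the transition state? Where does each reaction end?

The barriers come into view once their convention is fixed: unless something else is named, barriers are counted from the separated molecules and given in electronic energy, in the gas phase, at ωB97M-V/def2-TZVP//B3LYP-D3(BJ)/def2-SVP. For this pair of reactions, from the methyl member to the ethyl member the barrier in electronic energy above the separated molecules at ωB97M-V/def2-TZVP//B3LYP-D3(BJ)/def2-SVP in the gas phase goes down by 1.2 kcal/mol, from 18.7 kcal/mol to 17.5 kcal/mol.

The transition state of each member comes next. The bond to take up is N4-C7, the new bond on the atom that carries the group, and its counterpart is N9-C6, between the terminal nitrogen and the hydrogen-bearing carbon. How far each has come needs a measure: by bond order is meant the Wiberg bond order in the IAO basis, at B3LYP-D3(BJ)/def2-SVP. Which of the two new bonds has come further in the methyl member, and which in the ethyl member? N9-C6 and N4-C7 are about equally far along at the transition state of the methyl member, and at the transition state of the ethyl member, N9-C6 and N4-C7 are about equally far along. Placed beside each other, the two members are about the same in the mean share of their change in bond order that the two forming bonds have made, the share of its change in bond order that N4-C7 has made, the share of its change in bond order that N9-C6 has made and the synchronicity, all at the transition state.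

The position of the saddle point along the path is a separate question. The transition state is early in both members.

Where the step ends remains to be asked, with the new ring closed in each member. The reaction energy in electronic energy between the separate, relaxed molecules of the two sides at ωB97M-V/def2-TZVP//B3LYP-D3(BJ)/def2-SVP in the gas phase for the ethyl member, -77.4 kcal/mol, is lower than that for the methyl member, -76.0 kcal/mol.

One further pair of barriers stands beside the first: the barrier in electronic energy above the separated molecules at B3LYP-D3(BJ)/def2-SVP in the gas phase for the methyl member, 12.2 kcal/mol, is higher than that for the ethyl member, 10.9 kcal/mol.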